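The ketene `O=[C:9]=[C:5](F)F` has two reacting carbons side by side. C5 carries two fluorine atoms, C9 carries the oxygen through a double bond, and a second double bond joins C5 to C9. Neither of these carbons bears a hydrogen. The alkyne `[CH:6]#[C:3]COC` has a triple bond between C3 and C6. C3 carries the methoxymethyl group, whose ether oxygen stands one carbon away from C3, and C6 carries a hydrogen. That hydrogen is the only one on any of the four reacting atoms.

The step as drawn is `O=[C:9]=[C:5](F)F.COC[C:3]#[CH:6]>>COC[C:3]1=[CH:6][C:5](F)(F)[C:9]1=O`. As drawn, from left to right, this step is a [2+2] cycloaddition of a ketene with an alkyne to a cyclobutenone.

Two bonds form, C9-C3 and C5-C6, each joining a carbon of the ketene to a carbon of the alkyne. C5-C9 drops to a single bond, and C3-C6 is drawn as a double bond in the product. The product carries a four-membered ring. In that ring C9 keeps its oxygen as a carbonyl group, and C5 keeps both fluorines. C3 is bonded to C9 and C6 to C5, so the methoxymethyl group stands on the carbon next to the carbonyl group, and the hydrogen stands on the carbon next to the one with the fluorines.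

Two conventions hold from here on. The setting, unless another is named: electronic energy, B3LYP-D3(BJ)/def2-SVP, the gas phase, with a barrier measured from the complex of the two partners. By bond order is meant the Wiberg bond order in the IAO basis, by charge the IAO charge.

Where on the path does the transition state lie? 18% of the stretch of the path in which the bonds change lies before the transition state. The two forming bonds have made 22% of their change in bond order at the transition state, on average: by that measure (under 40% early, over 60% late) it is early; where it lies on the way, in per cent of the stretch, is another measure.

How high is that transition state? The calculation gives a barrier that comes to 8.1 kcal/mol in electronic energy above the complex of the two partners at B3LYP-D3(BJ)/def2-SVP in the gas phase. Beside it stands a barrier that comes to 11.2 kcal/mol in electronic energy above the complex of the two partners at ωB97M-V/def2-TZVP//B3LYP-D3(BJ)/def2-SVP in the gas phase.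

The pair to look at now is C9 and C3, with C5 and C6 beside them. 25% of the way along the stretch of the path in which the bonds change, the electronic energy at B3LYP-D3(BJ)/def2-SVP in the gas phase lies 6.7 kcal/mol above the complex of the two partners; C5-C6 measures 2.73 Å (bond order 0.20), C9-C3 measures 1.71 Å (0.59).

Do C9-C3 and C5-C6 change as one, or one after the other? Along the path C9-C3 changes before C5-C6. C9-C3 is half changed at 22% of the stretch of the path in which the bonds change, and C5-C6 is half changed at 64% of that stretch.

Attention turns to C5 and C6, the atoms of the other new bond. 75% of the way along the stretch of the path in which the bonds change, the electronic energy at B3LYP-D3(BJ)/def2-SVP in the gas phase lies 9.9 kcal/mol below the complex of the two partners; C5-C6 measures 2.07 Å (bond order 0.63), C9-C3 measures 1.52 Å (0.89). The path goes on beyond the point at 75% of that stretch: the energy there is still 59.5 kcal/mol above the minimum at the product end of the path. For the step as a whole, the calculation gives a reaction energy that comes to -69.4 kcal/mol in electronic energy between the minima at the two ends of the path at B3LYP-D3(BJ)/def2-SVP in the gas phase.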